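Question: for the boat path that carries the allyl group of `[CH2:5]=[CH:6][CH2:1][O:3][c:4]1ccc(OCC)[cH:9][cH:2]1` from the ether oxygen to the neighbouring ring carbon, giving `C=CC[C@H]1C=C(OCC)C=CC1=O`, how high is the barrier, how long are the two reacting bonds at the saddle point, and where along the path does the saddle point lie?

The forecaster thought at once of a single pericyclic shift running through a cyclic array of six atoms. As drawn, O3-C1 breaks and C2-C5 forms. The atoms O3, C4 and C2 belong to the aryl side, and C1, C6 and C5 to the allyl side. The ethoxy group sits on the ring carbon opposite C4, so it is not attached to any atom of that array.

On the barrier, the forecaster reasoned that the ring gives up its cyclic conjugation on the way to the dienone, and it expected this loss to keep the intrinsic cost high. It expected the boat arrangement to add repulsion between the two fragments and to cost some orbital alignment. The forecaster thought that the ethoxy group should take a small amount off again, because it would feed electron density into the ring and support the developing carbonyl group at C4. That relief was expected to stay small, since the group would not act directly on C2.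

On the geometry, the forecaster pictured a transition state in which the two fragments would stand well apart. It reasoned that bond breaking should run somewhat ahead of bond making, because the carbon-oxygen bond was thought to be polar and the aryl side stiff. The distance of the bond being made was accordingly expected to be the greater of the two.

On the position, the forecaster argued that the dienone should lie somewhat above the ether. It judged that both bonds would be roughly midway through their change, so that the saddle point would be central.

Now the calculation, beginning with the geometry. The starting ether has O3-C1 measuring 1.41 Å at the reactant end of the path, and the optimised saddle point has O3-C1 measuring 2.23 Å at the transition state. For this breaking bond, the forecast of 2.10 Å for O3-C1 came out 0.13 Å too short, which counts as a hit. The other reacting pair of atoms appears with C2-C5 measuring 2.31 Å, on its way to C2-C5 measuring 1.56 Å at the product end of the path. The blind forecast of 2.30 Å for C2-C5 at the transition state came out 0.01 Å too short, which counts as a hit. The saddle point carries a single imaginary frequency of 323i cm-1.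

The height comes next, and it needs a convention: energies are given in electronic energy at ωB97M-V/def2-TZVP//B3LYP-D3(BJ)/def2-SVP in the gas phase, unless something else is named, and a barrier is counted from the minimum at the reactant end of the path. The climb from the ether to the boat saddle point comes out as a 43.5 kcal/mol barrier in electronic energy above the minimum at the reactant end of the path at ωB97M-V/def2-TZVP//B3LYP-D3(BJ)/def2-SVP in the gas phase. Regarding that height, the blind forecast of 37.0 kcal/mol for the barrier in electronic energy above the minimum at the reactant end of the path at ωB97M-V/def2-TZVP//B3LYP-D3(BJ)/def2-SVP in the gas phase came out 6.5 kcal/mol too low. The dienone is reached with a reaction energy of 7.7 kcal/mol in electronic energy between the minima at the two ends of the path at ωB97M-V/def2-TZVP//B3LYP-D3(BJ)/def2-SVP in the gas phase.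

What remains is how far the bonds have come at the saddle point. A word on the measures used: bond orders are Wiberg bond orders in the IAO basis and charges are IAO charges, at B3LYP-D3(BJ)/def2-SVP. The analysis of the saddle point yields a bond order of 0.24 for O3-C1 at the transition state and a bond order of 0.32 for C2-C5. Expressed as progress, O3-C1 has covered 75% of the way to its product bond order, while C2-C5 has covered 34% of the way to its product bond order. On average the two forming and breaking bonds stand at 54% of their change in bond order. As to where the saddle point lies, the blind forecast that the transition state would be central holds: the saddle point is central.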